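The ring in which the bonds change is a ring of six reacting atoms at the saddle point, with the shape of a boat, and the step that passes through it is `C1COC([C@@H:9]([CH2:4][CH:5]=[CH2:7])[CH:3]=[CH2:8])O1>>C1COC(/[CH:9]=[CH:3]\[CH2:8][CH2:7][CH:5]=[CH2:4])O1`. Reactant and product are isomers, so every change lies within one molecule. In the reactant the six atoms form an open chain, read C7, C5, C4, C9, C3, C8. C7 and C8 are its two ends, each a terminal methylene carbon. C7 is double-bonded to C5 and C8 is double-bonded to C3, so the chain holds two alkene units. C4 is a methylene carbon joined to C5 and C9. C9 is a stereocentre with one hydrogen; it bears C4, C3 and the carbon that stands between the two oxygens of a five-membered ring. The single bond C4-C9 links the two allyl halves of the chain.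

Reading the two sides against each other gives the whole change. C7-C8 forms, joining the two ends of the chain. C4-C9 breaks, parting the chain at its middle. C7-C5 drops to a single bond and C3-C8 drops to a single bond. C5-C4 rises to a double bond and C9-C3 rises to a double bond. The product is again an open chain, now read C9, C3, C8, C7, C5, C4. C4 is its terminal methylene carbon, with C5 as its alkene partner, and C7 and C8 are two methylene carbons side by side. In the product C9 is an alkene carbon, and the double bond C9-C3 is drawn with the Z geometry, the five-membered ring on C9 and C8 on C3 standing cis. The five-membered ring with its two oxygens takes no part: none of its bonds changes, and it stays attached to C9 on both sides.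

Energies are electronic, at B3LYP-D3(BJ)/def2-SVP; the barrier is counted from the minimum at the reactant end of the path; each number in a solvent rests on single points at the gas-phase geometries and is set against the gas phase; 0.5 kcal/mol or less counts as about the same. The calculation gives this step a barrier of 40.7 kcal/mol in the gas phase. Acetonitrile lowers the barrier by 0.8 kcal/mol in the conductor-like model and lowers it by 1.0 kcal/mol in SMD. Toluene lowers the barrier by 0.4 kcal/mol in the conductor-like model and lowers it by 0.5 kcal/mol in SMD: both count as about the same as in the gas phase. Acetonitrile and toluene leave the barrier about where the other does, 0.4 kcal/mol apart, both in the conductor-like model. By charge is meant the IAO charge. The labelled atoms are, as drawn, the six carbons C7, C5, C4, C9, C3 and C8, and the bonds that change at them are C7-C8, C4-C9, C5-C4, C9-C3, C7-C5 and C3-C8. Signs aside, the labelled atoms bear about as much charge at the transition state as at the reactant end of the path. In every 100 steps computed alike whose labelled atoms bear about as much charge, signs aside, at the transition state, acetonitrile in the conductor-like model lowers the barrier in 51, raises it in 16 and leaves it about the same in 33: this step belongs to the 51 with the lower barrier; in SMD acetonitrile lowers this step's barrier. This step's gas-phase barrier is better taken from ωB97M-V/def2-TZVP, which on the same geometries gives 48.1 kcal/mol.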